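`C=C/[CH:3]=[N+:5](/C)[O-:9].C[C:7](C(=O)C(F)(F)F)=[CH2:4]`

Two bonds have to be made in this step, C3-C7 and O9-C4, so start from the reaction as drawn: `C=C/[CH:3]=[N+:5](/C)[O-:9].C[C:7](C(=O)C(F)(F)F)=[CH2:4]>>C=C[C@@H:3]1[N:5](C)[O:9][CH2:4][C@:7]1(C)C(=O)C(F)(F)F`. What has to give way on each side is a double bond: C3-N5 drops to a single bond, and C7-C4 drops to a single bond. The step drawn here, read from left to right, is a 1,3-dipolar cycloaddition of a nitrone to an alkene. Now read the groups. C3 carries the vinyl group, C7 carries a methyl group and the trifluoroacetyl group, and C4 is the methylene end.

At the saddle point the reacting atoms form a ring of five atoms, in the exo form, with the trifluoroacetyl carbonyl s-cis to the C7-C4 double bond. You find that saddle point, and the minima on both sides, optimised at B3LYP-D3(BJ)/def2-SVP; every other level you meet today is a single point on those geometries. Two questions are open. How high is the barrier at the level of the geometries? And how large is the shift at each of the other levels?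

Unless something else is named, an energy here is an electronic energy at B3LYP-D3(BJ)/def2-SVP in the gas phase and a barrier is counted from the separated molecules. So how high is it? The calculation gives a barrier that comes to 5.6 kcal/mol in electronic energy above the separated molecules at B3LYP-D3(BJ)/def2-SVP in the gas phase. The step as a whole carries a -18.1 kcal/mol reaction energy in electronic energy between the separate, relaxed molecules of the two sides at B3LYP-D3(BJ)/def2-SVP in the gas phase.

Now leave the geometry's own level. What do you read at the next one? You have a barrier that comes to 16.9 kcal/mol in electronic energy above the separated molecules at B3LYP/6-31G(d)//B3LYP-D3(BJ)/def2-SVP in the gas phase, and for the whole step a -8.9 kcal/mol reaction energy in electronic energy between the separate, relaxed molecules of the two sides at B3LYP/6-31G(d)//B3LYP-D3(BJ)/def2-SVP in the gas phase. In electronic energy in the gas phase, the change from B3LYP-D3(BJ)/def2-SVP to B3LYP/6-31G(d)//B3LYP-D3(BJ)/def2-SVP raises the barrier, counted from the separated molecules, by 11.3 kcal/mol.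

Next come three levels with one functional, taken one basis set after another. The first of them has a barrier that comes to 7.0 kcal/mol in electronic energy above the separated molecules at ωB97X-D/def2-SVP//B3LYP-D3(BJ)/def2-SVP in the gas phase, and with it a -26.7 kcal/mol reaction energy in electronic energy between the separate, relaxed molecules of the two sides at ωB97X-D/def2-SVP//B3LYP-D3(BJ)/def2-SVP in the gas phase. In electronic energy in the gas phase, the change from B3LYP-D3(BJ)/def2-SVP to ωB97X-D/def2-SVP//B3LYP-D3(BJ)/def2-SVP raises the barrier, counted from the separated molecules, by 1.4 kcal/mol. Change the basis set, and you have a barrier that comes to 13.5 kcal/mol in electronic energy above the separated molecules at ωB97X-D/def2-TZVP//B3LYP-D3(BJ)/def2-SVP in the gas phase, beside a -18.7 kcal/mol reaction energy in electronic energy between the separate, relaxed molecules of the two sides at ωB97X-D/def2-TZVP//B3LYP-D3(BJ)/def2-SVP in the gas phase. In electronic energy in the gas phase, the change from B3LYP-D3(BJ)/def2-SVP to ωB97X-D/def2-TZVP//B3LYP-D3(BJ)/def2-SVP raises the barrier, counted from the separated molecules, by 7.9 kcal/mol. The third basis set brings a barrier that comes to 11.2 kcal/mol in electronic energy above the separated molecules at ωB97X-D/6-311+G(d,p)//B3LYP-D3(BJ)/def2-SVP in the gas phase, and with it a -21.0 kcal/mol reaction energy in electronic energy between the separate, relaxed molecules of the two sides at ωB97X-D/6-311+G(d,p)//B3LYP-D3(BJ)/def2-SVP in the gas phase. In electronic energy in the gas phase, the change from B3LYP-D3(BJ)/def2-SVP to ωB97X-D/6-311+G(d,p)//B3LYP-D3(BJ)/def2-SVP raises the barrier, counted from the separated molecules, by 5.6 kcal/mol.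

What remains? One level with a different functional, and there the step has a barrier that comes to 11.0 kcal/mol in electronic energy above the separated molecules at M06-2X/def2-TZVP//B3LYP-D3(BJ)/def2-SVP in the gas phase, beside a -21.2 kcal/mol reaction energy in electronic energy between the separate, relaxed molecules of the two sides at M06-2X/def2-TZVP//B3LYP-D3(BJ)/def2-SVP in the gas phase. In electronic energy in the gas phase, the change from B3LYP-D3(BJ)/def2-SVP to M06-2X/def2-TZVP//B3LYP-D3(BJ)/def2-SVP raises the barrier, counted from the separated molecules, by 5.4 kcal/mol.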